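`c1ccc([C:1]2=[CH:2][C:8](=[O:3])[C:5](=[O:6])[O:9]2)c(C2OCCO2)c1>>c1ccc([C:1]([CH:2]=[C:8]=[O:3])=[O:9])c(C2OCCO2)c1.[C-:5]#[O+:6]`

`c1ccc([C:1]2=[CH:2][C:8](=[O:3])[C:5](=[O:6])[O:9]2)c(-c2ccncc2)c1>>c1ccc([C:1]([CH:2]=[C:8]=[O:3])=[O:9])c(-c2ccncc2)c1.[C-:5]#[O+:6]`

One class holds both reactions shown: taken from left to right as drawn, either one is a loss of carbon monoxide from a furan-2,3-dione to an alpha-oxoketene.

The 1,3-dioxolan-2-yl member and the 4-pyridyl member share their reacting core. On the left-hand side of each stands a five-membered ring of C1, C2, C8, C5 and O9, with a double bond between C1 and C2, O3 double-bonded to C8, O6 double-bonded to C5, and a benzene ring on C1. On the right-hand side of each stand two molecules: carbon monoxide, made up of C5 and O6, and an open chain in which C1 carries the benzene ring and O9 and is joined through C2 to C8 and O3. Two bonds break, O9-C5 and C5-C8, and the five-membered ring is gone from the right-hand side. No two atoms are linked on the right that were unlinked on the left. O9-C1 rises to a double bond, C8-C2 rises to a double bond, C2-C1 drops to a single bond, and C5-O6 rises to a triple bond.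

The changed group is the second substituent on the benzene ring. On both sides it stands on the ring carbon next to the one bonded to C1, with two ring carbons between it and C1: on no atom whose bonds change, and next to none. In the 1,3-dioxolan-2-yl member it is a saturated five-membered ring with two oxygen atoms, attached through the carbon between them. In the 4-pyridyl member it is a six-membered ring with one nitrogen atom, attached through the carbon opposite that nitrogen.

Lower means more negative or less positive, and a lower member is named only where the two differ by more than 1.0 kcal/mol; the structures of reactants and products were optimised once, at B3LYP-D3(BJ)/def2-SVP, and both levels use them; either member's reaction energy is a difference between the separate, relaxed molecules of the two sides: right-hand side less left-hand side; only the level changes; the reaction energies stay electronic and in the gas phase.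

At M06-2X/def2-TZVP the 1,3-dioxolan-2-yl member shows a reaction energy of 14.9 kcal/mol, the 4-pyridyl member one of 13.8 kcal/mol; the 4-pyridyl member's reaction energy is the lower of the two, by 1.1 kcal/mol.

The 1,3-dioxolan-2-yl member has a reaction energy of 14.4 kcal/mol at ωB97M-V/def2-TZVP, the 4-pyridyl member one of 13.3 kcal/mol, so that the 4-pyridyl member lies 1.1 kcal/mol lower.

Subtracting the 1,3-dioxolan-2-yl member's reaction energy from the 4-pyridyl member's gives the energy of a formal exchange: the 4-pyridyl member's reaction forwards, the 1,3-dioxolan-2-yl member's backwards.

Putting ωB97M-V/def2-TZVP in place of M06-2X/def2-TZVP shifts the 1,3-dioxolan-2-yl member's reaction energy by -0.5 kcal/mol and the 4-pyridyl member's by -0.5 kcal/mol: the difference stays at -1.1 kcal/mol, the same to the tenth.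

Within the class (391 counted pairs from 284 reactions), one reaction energy shifts by 0.7 kcal/mol and a pair's difference by 0.2 kcal/mol (median sizes); in eight pairs out of ten the difference changes by 0.8 kcal/mol at most; for the 229 pairs that can be ranked at M06-2X/def2-TZVP, the ranking at ωB97M-V/def2-TZVP is the same in 212, reversed in none and too close to call in 17; the pairs counted for the class include this pair.

If a further pair from the class is to be judged, estimate the difference at ωB97M-V/def2-TZVP by the one at M06-2X/def2-TZVP; eight times out of ten the two lie within 0.8 kcal/mol; of the 229 ranked pairs the ranking survives in 212; for a single reaction energy the median shift is 0.7 kcal/mol: at least twice a difference's 0.2 kcal/mol; the counts compare one setting with the other and give no verdict on either level.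

In this pair the difference is the same to the tenth at both settings, within the rule's 0.8 kcal/mol; at M06-2X/def2-TZVP as at ωB97M-V/def2-TZVP, the lower reaction energy belongs to the 4-pyridyl member.

How often such an estimate holds was counted on some computed cases of the class; for further cases it may hold less often.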